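Which end of the imine bonds to which end of the dipole, and how much does the endo or exo shape matter on top of that?

Start with the molecules. The dipole is `O=C1CC[N+:4](=[CH2:1])[N-:2]1`: a five-membered ring with N2 and N4 side by side, N2 bonded to the carbonyl carbon and formally negative, N4 formally positive and doubly bonded to the methylene carbon C1, which stands outside the ring. Its reacting ends are C1 and N2, with N4 as the middle atom. The partner is the imine `COC[N:8]=[CH2:3]`, with C3 doubly bonded to N8 and the methoxymethyl group on N8. Its reacting ends are C3 and N8.

Two ends against two ends leaves two pairings. One joins C1 to C3 and N2 to N8, as drawn in `O=C1CC[N+:4](=[CH2:1])[N-:2]1.COC[N:8]=[CH2:3]>>COC[N:8]1[N:2]2C(=O)CC[N:4]2[CH2:1][CH2:3]1`; the product `COC[N:8]1[CH2:3][CH2:1][N:4]2CCC(=O)[N:2]21` has N4, N2 and N8 in a row, a chain of three nitrogens. This pairing goes by two names, the endo carbon to dipole carbon path and the exo carbon to dipole carbon path. For the exo carbon to dipole carbon path and for the endo carbon to dipole carbon path alike: this way round is one of two ways in which these two partners could add; calculation alone does not settle which way such partners take in an experiment. The other pairing joins C1 to N8 and N2 to C3, as drawn in `O=C1CC[N+:4](=[CH2:1])[N-:2]1.COC[N:8]=[CH2:3]>>COC[N:8]1[CH2:1][N:4]2CCC(=O)[N:2]2[CH2:3]1`; in the product `COC[N:8]1[CH2:1][N:4]2CCC(=O)[N:2]2[CH2:3]1`, N8 has C1 and C3 as ring neighbours. Its two names are the exo carbon to dipole nitrogen path and the endo carbon to dipole nitrogen path. Endo means that the methoxymethyl group on N8 points to the side of N4, exo that it points away from N4. Each product carries a new five-membered ring that shares N2 and N4 with the old one. On each path, C1-N4 drops to a single bond, and C3-N8 drops to a single bond.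

Three things are open. How far have the new bonds come at each transition state? How high is each barrier? And what goes along with the barrier among these four?

Bond progress comes up now. The bond orders are of Wiberg's kind, in the IAO basis and the charges are IAO charges, at B3LYP-D3(BJ)/def2-SVP. Take the four in turn. C1-C3 stands at 56% of its change in bond order at the transition state of the endo carbon to dipole carbon path, and N2-N8 stands at 23% of its change in bond order. Switching to the other pairing, C1-N8 stands at 44% of its change in bond order at the transition state of the exo carbon to dipole nitrogen path, and N2-C3 stands at 40% of its change in bond order. Back at the pairing of C1 with C3, C1-C3 stands at 52% of its change in bond order at the transition state of the exo carbon to dipole carbon path, and N2-N8 stands at 26% of its change in bond order. For the remaining path, C1-N8 stands at 44% of its change in bond order at the transition state of the endo carbon to dipole nitrogen path, and N2-C3 stands at 35% of its change in bond order.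

How do the two new bonds stand to each other at these transition states? At the transition state of the endo carbon to dipole carbon path, C1-C3 is further along than N2-N8, and at the transition state of the exo carbon to dipole carbon path, N2-N8 is less advanced than C1-C3. In the other pairing, at the transition state of the exo carbon to dipole nitrogen path, C1-N8 and N2-C3 are about equally far along.

Now the heights. What follows is electronic energy at ωB97M-V/def2-TZVP on geometries from B3LYP-D3(BJ)/def2-SVP in the gas phase wherever nothing else is named, with each barrier counted from the separated molecules. Side by side, in rising order of the barrier in electronic energy above the separated molecules at ωB97M-V/def2-TZVP//B3LYP-D3(BJ)/def2-SVP in the gas phase: the endo carbon to dipole nitrogen path, 4.0 kcal/mol; the exo carbon to dipole nitrogen path, 7.5 kcal/mol; the exo carbon to dipole carbon path, 13.6 kcal/mol; the endo carbon to dipole carbon path, 15.0 kcal/mol. Within the pairing of C1 with N8, the endo carbon to dipole nitrogen path is favoured over the exo carbon to dipole nitrogen path, of the paths computed. In numbers, the barrier in electronic energy above the separated molecules at ωB97M-V/def2-TZVP//B3LYP-D3(BJ)/def2-SVP in the gas phase of the endo carbon to dipole nitrogen path lies 3.5 kcal/mol below that of the exo carbon to dipole nitrogen path. Against the other two paths, the barrier in electronic energy above the separated molecules at ωB97M-V/def2-TZVP//B3LYP-D3(BJ)/def2-SVP in the gas phase of the endo carbon to dipole nitrogen path lies 9.6 kcal/mol below that of the exo carbon to dipole carbon path, and the barrier in electronic energy above the separated molecules at ωB97M-V/def2-TZVP//B3LYP-D3(BJ)/def2-SVP in the gas phase of the endo carbon to dipole nitrogen path lies 11.0 kcal/mol below that of the endo carbon to dipole carbon path.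

Where along its path does each transition state stand? The transition state of the endo carbon to dipole carbon path is early, and the transition state of the exo carbon to dipole carbon path is early. In the other pairing, the transition state of the endo carbon to dipole nitrogen path is early, while the transition state of the exo carbon to dipole nitrogen path is central.

Next, the charges on the two reacting ends of the dipole. In rising order of the charge on C1 at the transition state: the endo carbon to dipole carbon path, -0.16 e, and the exo carbon to dipole carbon path, -0.16 e, about the same; the endo carbon to dipole nitrogen path, -0.09 e, and the exo carbon to dipole nitrogen path, -0.09 e, about the same. Does the charge on C1 at the transition state go along with the barrier? Among the four paths, in every pair that differs in both, the lower barrier in electronic energy above the separated molecules at ωB97M-V/def2-TZVP//B3LYP-D3(BJ)/def2-SVP in the gas phase goes with the less negative charge on C1 at the transition state; in two further pairs the barrier differs though that charge does not. Now the charge on N2. In rising order of the charge on N2 at the transition state: the endo carbon to dipole nitrogen path, -0.31 e, and the exo carbon to dipole nitrogen path, -0.30 e, about the same; the endo carbon to dipole carbon path, -0.27 e, and the exo carbon to dipole carbon path, -0.27 e, about the same. Does the charge on N2 at the transition state go along with the barrier? Among the four paths, in every pair that differs in both, the lower barrier in electronic energy above the separated molecules at ωB97M-V/def2-TZVP//B3LYP-D3(BJ)/def2-SVP in the gas phase goes with the more negative charge on N2 at the transition state; in two further pairs the barrier differs though that charge does not. Now the reaction energies. In rising order of the reaction energy in electronic energy between the separate, relaxed molecules of the two sides at ωB97M-V/def2-TZVP//B3LYP-D3(BJ)/def2-SVP in the gas phase: the endo carbon to dipole nitrogen path, -37.3 kcal/mol, and the exo carbon to dipole nitrogen path, -37.3 kcal/mol, about the same; the exo carbon to dipole carbon path, -22.3 kcal/mol; the endo carbon to dipole carbon path, -21.2 kcal/mol. Does the reaction energy go along with the barrier? Among the four paths, in every pair that differs in both, the lower barrier in electronic energy above the separated molecules at ωB97M-V/def2-TZVP//B3LYP-D3(BJ)/def2-SVP in the gas phase goes with the lower reaction energy between the separate, relaxed molecules of the two sides; in one further pair the barrier differs though the reaction energy does not.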